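What does the barrier of this step look like, and what can I carry from it to a further step of its kind?

Let us start from the drawing and the groups at the reacting atoms: `c1ccc([C:3]2=[CH:10][CH:1]=[CH:8][CH2:11][CH2:7]2)nc1.Cl[C:9]#[CH:6]>>c1ccc(-[c:3]2[cH:7][cH:11][cH:8][cH:1][cH:10]2)nc1.Cl[CH:9]=[CH2:6]`.

As drawn, from left to right, this step is a transfer of two hydrogens from a cyclohexadiene to an alkyne, drawn as one step.

The left-hand molecule has a six-membered carbon ring with double bonds at C3-C10 and C1-C8. C3 carries a pyridine ring, joined through the pyridine carbon next to its nitrogen. The reacting ring atoms are C7 and C11, two bonded saturated carbons, and each carries two hydrogens. Of these, H7 on C7 and H11 on C11 are the ones that move. C7 is bonded to C3, the carbon that bears the pyridine ring, and C11 is bonded to C8, which bears one hydrogen. The partner is chloroethyne, with a triple bond C6-C9, chlorine on C9 and one hydrogen on C6.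

Two bonds break, C7-H7 and C11-H11. Two bonds form, H7-C9 and H11-C6, and C6-C9 becomes a double bond. Within the ring, C11-C7, C11-C8, C7-C3 and C10-C1, drawn single in the reactant, gain double-bond character, and C3-C10 and C1-C8, drawn double there, become bonds of the new ring.

What is new in the products is a benzene ring bearing the pyridine ring on C3, with one hydrogen on each of C7 and C11, and chloroethene, in which C9 bears chlorine and the former H7 and C6 bears two hydrogens, the former H11 among them.

The class here is one where two molecules meet at the saddle point; the barriers stand above the separated molecules, and B3LYP-D3(BJ)/def2-SVP supplied energies, geometries and harmonic frequencies, for ideal gases at 298.15 K, 1 atm each. A Gibbs free energy of activation adds to the electronic barrier the changes in zero-point energy, thermal enthalpy and, times minus the temperature, entropy. The correction of +8.1 kcal/mol carries this step's electronic barrier, 20.8 kcal/mol, to the barrier in free energy, 28.9 kcal/mol. At the saddle point the two partners travel and tumble as one body; the free motion that is lost shows in the entropy term, +11.4 kcal/mol by itself. Four in five corrections among 46 counted steps of this class fall between +7.1 kcal/mol and +9.1 kcal/mol; the median is +7.6 kcal/mol; the step told here lies inside that range. The rule to carry over: electronic barrier plus 7.6 kcal/mol gives the barrier in free energy, within 1.5 kcal/mol for at least four in five counted steps. Tried on this step: 20.8 kcal/mol and 7.6 kcal/mol add up to 28.4 kcal/mol; the calculation gives 28.9 kcal/mol: 0.5 kcal/mol off, inside the margin. With the geometries unchanged, a better level, ωB97M-V/def2-TZVP, gives this step an electronic barrier of 31.9 kcal/mol.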